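On seeing the structures, the forecaster thought of a four-centre exchange in which all bond changes would happen inside one small ring. The reactants are formaldehyde, `[O:2]=[CH2:7]`, and the cyanamide `C=[C:5](C)[NH:1]C#N`; the product is the single molecule `C=[C:5](C)[O:2][CH2:7][NH:1]C#N`. Read off the drawn structures, the changes are these. C7-N1 forms. C5-O2 forms. N1-C5 breaks. C7-O2 drops to a single bond. The reacting atoms N1, C5, O2 and C7 make up a ring of four atoms at the transition state.

The forecaster reasoned that an exchange confined to such a ring would be geometrically awkward and orbitally unfavourable, so that the barrier should be high whatever the substituents. The forecaster thought the substituents would shift this by a small amount only. The forecaster argued that the cyano group on N1 would draw electron density from the nitrogen, and that this should make N1 a weak nucleophile toward C7. The forecaster inferred that the same pull would weaken the conjugation of nitrogen with the alkene, so that N1-C5 should be easy to stretch. The forecaster pictured C5 as an alkene carbon whose pi system would resist rehybridisation, and it reasoned that the contact of O2 with C5 would still be long at the transition state. Formaldehyde was thought to be the smallest and most reactive carbonyl partner, which should keep the barrier from going higher. The forecaster concluded that the barrier should lie somewhat below the worst case for exchanges of this type. On the balance of bonds made and lost, the forecaster judged that the step should be roughly thermoneutral, so that the transition state would be central.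

The geometry of the saddle point comes before any energy. The calculation gives C7-N1 at 1.60 Å and C5-O2 at 2.05 Å and N1-C5 at 1.92 Å at the transition state. How much bonding these distances carry is a question for bond orders, and a convention is needed: charges are IAO charges and bond orders are Wiberg bond orders in the IAO basis, at B3LYP-D3(BJ)/def2-SVP on the data set's geometries. Across the ring the calculation finds C7-N1 with a bond order of 0.74 at the transition state, C5-O2 with a bond order of 0.34 and N1-C5 with a bond order of 0.47. The carbonyl bond appears there as C7-O2 with a bond order of 1.24. On the two forming bonds: at the transition state, C7-N1 is further along than C5-O2. On the breaking bond and the forming carbon-oxygen bond: N1-C5 is further along than C5-O2 at the transition state. For the whole ring, the three forming and breaking bonds have made 55% of their change in bond order on average at the transition state. The charges at the two ends of the carbonyl unit are 0.12 e on C7 and -0.57 e on O2.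

The energies need their convention: the level is B3LYP-D3/TZVP in the gas phase and the energies are given in electronic energy, unless something else is named; a barrier is counted from the separate reactants, each as the data set optimised it on its own. Bond orders and charges are ours, at B3LYP-D3(BJ)/def2-SVP on the geometries of the RGD1 data set; the energies are that set's own, at B3LYP-D3/TZVP; the set assigned the saddle point to this reaction with a trained classifier, and it reports no path followed from it at a DFT level. For the forward direction the calculation gives a 60.4 kcal/mol barrier in electronic energy at B3LYP-D3/TZVP in the gas phase (above the separate reactants, each as the data set optimised it on its own). Between the two sides it gives a -12.9 kcal/mol reaction energy in electronic energy at B3LYP-D3/TZVP in the gas phase (between the molecules of the two sides, each as the data set optimised it on its own). At this level, counting from the separate reactants, the calculation puts the step further downhill than the forecaster's guess of roughly thermoneutral. For the way back it gives a 73.4 kcal/mol reverse barrier in electronic energy at B3LYP-D3/TZVP in the gas phase (above the product as the data set optimised it on its own).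

The verdicts can now be set down item by item. On the height of the saddle point: the blind forecast of 48.0 kcal/mol for the barrier in electronic energy at B3LYP-D3/TZVP in the gas phase (above the separate reactants, each as the data set optimised it on its own) came out 12.4 kcal/mol too low. On the place of the transition state between the two sides: the blind forecast that the transition state would be central holds: this is a central transition state. On the forming carbon-oxygen contact: the blind forecast of 1.85 Å for C5-O2 at the transition state came out 0.20 Å too short. On the breaking carbon-nitrogen bond: the forecast of 1.95 Å for N1-C5 came out 0.03 Å too long, which counts as a hit.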